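Before any number is quoted, ask what has to happen to the atoms. In `C=CO[C@H:7]([CH:2]=[CH2:10])[O:13][c:5]1[cH:3][cH:9][cH:4][cH:1][cH:12]1` the C3-C10 bond forms between a ring carbon next to C5 and the terminal methylene carbon of the vinyl group on C7. In the same step the O13-C7 bond breaks. Around these two changes, C5-O13 rises to a double bond, C7-C2 rises to a double bond, and C2-C10 drops to a single bond. The product is `C=CO/[CH:7]=[CH:2]\[CH2:10][C@H:3]1[C:5](=[O:13])[CH:12]=[CH:1][CH:4]=[CH:9]1`, in which C3 has four substituents and C5 belongs to a ketone. The saddle point has the chair shape.

How high is the climb to that saddle point, and in which sense of the word? A number means nothing until its convention is fixed: energies are given in electronic energy at ωB97M-V/def2-TZVP//B3LYP-D3(BJ)/def2-SVP in the gas phase, unless something else is named, and a barrier is counted from the reactant at its lowest located minimum. On that footing the calculation finds a 37.5 kcal/mol barrier in electronic energy above the reactant at its lowest located minimum at ωB97M-V/def2-TZVP//B3LYP-D3(BJ)/def2-SVP in the gas phase.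

What does the vibrational ground state do to this? With it included there is a 36.2 kcal/mol barrier in electronic energy with zero-point energy above the reactant at its lowest located minimum at ωB97M-V/def2-TZVP//B3LYP-D3(BJ)/def2-SVP in the gas phase. What of thermal terms? They lead to a 35.9 kcal/mol barrier in enthalpy above the reactant at its lowest located minimum at ωB97M-V/def2-TZVP//B3LYP-D3(BJ)/def2-SVP in the gas phase.

The free energy of activation is the difference in free energy between the saddle point and the reactant, the quantity that enters a rate expression. Here it comes out as a 37.5 kcal/mol barrier in free energy (harmonic, 1 atm) above the reactant at its lowest located minimum at ωB97M-V/def2-TZVP//B3LYP-D3(BJ)/def2-SVP in the gas phase. Does the handling of the soft vibrations matter? Treated otherwise, they leave a 36.9 kcal/mol barrier in free energy (low modes after Grimme, 1 atm) above the reactant at its lowest located minimum at ωB97M-V/def2-TZVP//B3LYP-D3(BJ)/def2-SVP in the gas phase. And the standard state? Changing it yields a 36.9 kcal/mol barrier in free energy (low modes after Grimme, 1 M) above the reactant at its lowest located minimum at ωB97M-V/def2-TZVP//B3LYP-D3(BJ)/def2-SVP in the gas phase.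

Next question: what do other functionals say for the very same geometries? Side by side, with the saddle point and the minima on both sides kept as optimised at B3LYP-D3(BJ)/def2-SVP, the barrier in electronic energy above the reactant at its lowest located minimum in the gas phase comes to 29.7 kcal/mol at B3LYP-D3(BJ)/def2-SVP, 33.2 kcal/mol at PBE0-D3(BJ)/def2-SVP, 35.2 kcal/mol at ωB97X-D/6-311+G(d,p), 36.4 kcal/mol at ωB97X-D/def2-TZVP and 37.5 kcal/mol at ωB97M-V/def2-TZVP. Measured as shifts, set against B3LYP-D3(BJ)/def2-SVP, PBE0-D3(BJ)/def2-SVP//B3LYP-D3(BJ)/def2-SVP raises the barrier, counted from the reactant at its lowest located minimum, by 3.5 kcal/mol, both in electronic energy in the gas phase. Likewise, set against B3LYP-D3(BJ)/def2-SVP, ωB97X-D/6-311+G(d,p)//B3LYP-D3(BJ)/def2-SVP raises the barrier, counted from the reactant at its lowest located minimum, by 5.5 kcal/mol, both in electronic energy in the gas phase. Finally for this series, set against B3LYP-D3(BJ)/def2-SVP, ωB97X-D/def2-TZVP//B3LYP-D3(BJ)/def2-SVP raises the barrier, counted from the reactant at its lowest located minimum, by 6.7 kcal/mol, both in electronic energy in the gas phase.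

What remains is the surrounding medium. For one continuum, going from the gas phase to a conductor-like polarizable continuum model of acetonitrile at B3LYP-D3(BJ)/def2-SVP, in electronic energy, lowers the barrier, counted from the reactant at its lowest located minimum, by 2.0 kcal/mol. With another model of the same liquid, going from the gas phase to the SMD (solvation model based on density) continuum model of acetonitrile at B3LYP-D3(BJ)/def2-SVP, in electronic energy, lowers the barrier, counted from the reactant at its lowest located minimum, by 1.7 kcal/mol. For the other liquid, going from the gas phase to the SMD (solvation model based on density) continuum model of toluene at B3LYP-D3(BJ)/def2-SVP, in electronic energy, moves the barrier, counted from the reactant at its lowest located minimum, by 0.9 kcal/mol, which counts as about the same.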